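`C[C:5]#[CH:7].COc1ccc([S:2][OH:9])cc1>>COc1ccc([S@@:2](/[CH:7]=[CH:5]/C)=[O:9])cc1`

`C[C:5]#[CH:7].C1CC1[S:2][OH:9]>>C/[CH:5]=[CH:7]/[S@:2](C1CC1)=[O:9]`

Each of the two reactions drawn here, read from left to right, is a syn addition of a sulfenic acid to an alkyne over five centres, giving the vinyl sulfoxide.

The one change between the two structures is the group on S2: the 4-methoxyphenyl member has a benzene ring with a methoxy group on it, the cyclopropyl member a three-membered carbon ring. Everything else in the drawings is the same. Each sulfenic acid has sulfur S2 bonded to that group and to oxygen O9, and O9 holds the hydrogen H9. The alkyne in both is propyne: C7 is the end carbon with its own hydrogen, C5 is the inner carbon with the methyl group, and C5-C7 is drawn as a triple bond. In both reactions C7-S2 forms, C5-H9 forms and O9-H9 breaks. C5-C7 is drawn as a double bond in the product, and the sulfur-oxygen bond, single in the acid, is drawn double there. The changed group sits directly on S2, an atom that gains a bond, and none of its own bonds changes. In the 4-methoxyphenyl group the methoxy oxygen stands on the ring carbon opposite the one bonded to S2. The products are propenyl sulfoxides: S2 carries O9, the changed group and C7, and C5 carries the methyl group and the former H9.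

Two barriers that lie 1.0 kcal/mol or less apart count as too close to call; both members' barriers are counted from the separated molecules; the numbers compared are electronic energies in the gas phase; the energies at both levels rest on the geometries optimised at B3LYP-D3(BJ)/def2-SVP.

For the 4-methoxyphenyl member the barrier at B3LYP/def2-SVP is 16.5 kcal/mol, for the cyclopropyl member it is 17.6 kcal/mol; the 4-methoxyphenyl member's is the lower by 1.1 kcal/mol.

The 4-methoxyphenyl member comes to a barrier of 10.9 kcal/mol at B3LYP-D3(BJ)/def2-SVP, the cyclopropyl member to one of 11.8 kcal/mol; the gap, 0.9 kcal/mol, is too close to call.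

Going from B3LYP/def2-SVP to B3LYP-D3(BJ)/def2-SVP, the barrier of the 4-methoxyphenyl member moves by -5.6 kcal/mol, that of the cyclopropyl member by -5.8 kcal/mol; with its sign, as the cyclopropyl member's barrier less the 4-methoxyphenyl member's, the gap reads +1.1 kcal/mol and then +0.9 kcal/mol: a move of 0.2 kcal/mol.

With 274 pairs of 197 reactions of this class counted, the sizes of the moves have these medians: 6.4 kcal/mol for a barrier, 0.5 kcal/mol for a gap; for eight of ten gaps the move is 1.0 kcal/mol or less; 125 of the pairs have a gap that is called at B3LYP/def2-SVP: at B3LYP-D3(BJ)/def2-SVP the order is kept in 93 of these, turned round in 1 and too close to call in 31; this pair is one of those counted.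

Where a further pair of the class comes in, the gap at B3LYP/def2-SVP stands for the gap at B3LYP-D3(BJ)/def2-SVP, give or take 1.0 kcal/mol in eight cases of ten; against a gap's 0.5 kcal/mol, a barrier's own median move is 6.4 kcal/mol: twice as much or more; these numbers leave aside how near either level comes to the truth.

This pair's gap moves by 0.2 kcal/mol, within the allowance of 1.0 kcal/mol; the pair's order, called at B3LYP/def2-SVP, comes too close to call at B3LYP-D3(BJ)/def2-SVP.

How often such an estimate holds was counted on some computed cases of the class; for further cases it may hold less often.

B3LYP-D3(BJ)/def2-SVP puts the barriers too low: on the same geometries ωB97M-V/def2-TZVP gives 16.6 kcal/mol for the 4-methoxyphenyl member and 19.0 kcal/mol for the cyclopropyl member. By those values the 4-methoxyphenyl member has the lower barrier.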